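`C[CH2:4][C:2](C)=[C:1]=N`

Student: How high is the barrier when H4 shifts from C4 to C1 in `CCC(C)=C=N`, and what does the saddle point look like?

Tutor: The forecaster thought at once of a hydrogen that has to reach over one carbon atom. Before I go on with that reasoning, let us read the drawing. In the reactant `C[CH2:4][C:2](C)=[C:1]=N` the atom C4 bears H4 and a methyl group and is bonded to C2. C2 bears a methyl group of its own and is doubly bonded to C1, which in turn is doubly bonded to nitrogen. In the product `[H]/N=[CH:1]\[C:2](C)=[CH:4]/C` the former H4 sits on C1. C4-H4 breaks and C1-H4 forms. C2-C1 drops to a single bond, and C2-C4 rises to a double bond. The reacting atoms C4, C2, C1 and H4 form a ring of four atoms at the transition state.

Now the reasoning. The forecaster pictured H4 bridging C4 and C1 in that small ring, bound properly to neither carbon. It reasoned that a hydrogen in such a position would overlap weakly with both carbons, so that both partial bonds should be long and weak. The barrier was therefore expected to be very high. The forecaster judged that the two methyl groups would change nothing qualitatively. It reasoned further that the conjugated product should be the more stable side, so that the breaking bond should be stretched less than the forming one. In the forecaster's view both bonds would be far from their normal lengths, and it guessed a central transition state.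

The saddle point and the energies are the RGD1 data set's: electronic energies at B3LYP-D3/TZVP in the gas phase, each side as the set optimised it. The set assigned the saddle point to this reaction with a trained classifier and reports no path followed from it at a DFT level. Bond orders (Wiberg, IAO basis) and IAO charges are ours, at B3LYP-D3(BJ)/def2-SVP on the set's geometries. The set lists the step the other way round, so the barrier at the set's level is counted from the set's energies of the saddle point and of the side told here as the reactant.

Take the geometry of the ring before the energies. At the bond that breaks, the optimised saddle point has C4-H4 at 1.53 Å at the transition state. On this distance, the forecast of 1.38 Å for C4-H4 came out 0.15 Å too short, which counts as a hit. The bond that forms appears as C1-H4 at 1.38 Å. The forecast of 1.45 Å for C1-H4 came out 0.07 Å too long, which counts as a hit. But the guess that the breaking bond would be stretched less than the forming one does not hold: C4-H4 is the longer of the two.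

The bond orders tell how much of each bond is there. The analysis gives C4-H4 with a bond order of 0.40 and C1-H4 with a bond order of 0.49. Along the carbon skeleton it gives C2-C1 with a bond order of 1.48 and C2-C4 with a bond order of 1.27. Counted as shares of the whole change, C4-H4 has made 58% of its change in bond order, and C1-H4 has made 53% of its change in bond order. For the pair, the two forming and breaking bonds have made 55% of their change in bond order on average. As to the position of the saddle point, the blind forecast that the transition state would be central holds: this is a central transition state.

Now the energies you asked about. Between the two sides the calculation finds a -7.1 kcal/mol reaction energy. For the way back there is a reverse barrier of 76.9 kcal/mol above the product. In the direction of your question the step has a 69.8 kcal/mol barrier above the reactant. Set against that figure, the blind forecast of 72.0 kcal/mol for the barrier came out 2.2 kcal/mol too high.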